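Right, start with the bonds. Two bonds have to be made in `CCOC(=O)[C:9]#[N+:4][S-:1].C/[CH:3]=[N:6]/C>>CCOC(=O)[C:9]1=[N:4][S:1][N:6](C)[C@@H:3]1C`: C9-C3 and S1-N6. Is anything drawn as broken outright? Nothing is: C3-N6 drops to a single bond, and C9-N4, drawn triple on the left, stands double on the right. Now read the partners. In `CCOC(=O)[C:9]#[N+:4][S-:1]` you have a chain of three atoms, C9, N4 and S1, with the positive formal charge on N4, the negative one on S1, and the ester group on C9. In `C/[CH:3]=[N:6]/C` a methyl group stands on C3 and another on N6. C9 pairs with C3, S1 pairs with N6, and you can count the ring in `CCOC(=O)C1=NSN(C)[C@@H]1C` for yourself: it has five members.

As drawn, from left to right, this step is a 1,3-dipolar cycloaddition of a nitrile sulfide to an imine. This way round is one of two ways in which these two partners could add; calculation alone does not settle which way such partners take in an experiment.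

What do you want to ask next? How high is the barrier of this step? And when somebody quotes that height, what has been chosen along with it: which zero, which level, which medium? Here is the convention for what comes next: unless something else is named, an energy here is an electronic energy at ωB97M-V/def2-TZVP on geometries from B3LYP-D3(BJ)/def2-SVP in the gas phase and a barrier is counted from the separated molecules.

How high, then? The saddle point carries a 14.4 kcal/mol barrier above the separated molecules, in electronic energy at ωB97M-V/def2-TZVP//B3LYP-D3(BJ)/def2-SVP in the gas phase. Now ask where that count begins. You have two partners, and you can take them as separate molecules or as the complex that they form. The same saddle point carries an 18.2 kcal/mol barrier above the complex of the two partners, in electronic energy at ωB97M-V/def2-TZVP//B3LYP-D3(BJ)/def2-SVP in the gas phase. How far apart do the two zeros lie on the level of the geometries themselves? Counted from the complex of the two partners the barrier in electronic energy at B3LYP-D3(BJ)/def2-SVP in the gas phase is 6.3 kcal/mol higher than counted from the separated molecules. The depth of the complex is no sharp number here: in a double-zeta basis close partners borrow each other's basis functions, and that lowers both the complex and the transition state by a few kcal/mol against the separated molecules.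

Now keep every structure in place and change only the method. What does each level make of the count from the separated molecules? With the saddle point and the minima on both sides kept as optimised at B3LYP-D3(BJ)/def2-SVP, the barrier in electronic energy above the separated molecules in the gas phase comes to 9.1 kcal/mol at B3LYP-D3(BJ)/def2-SVP, 12.5 kcal/mol at B3LYP-D3(BJ)/def2-TZVP, 11.1 kcal/mol at PBE0-D3(BJ)/def2-TZVP and 14.4 kcal/mol at ωB97M-V/def2-TZVP. What does that come to against the geometry's own level? Going from B3LYP-D3(BJ)/def2-SVP to B3LYP-D3(BJ)/def2-TZVP//B3LYP-D3(BJ)/def2-SVP, in electronic energy in the gas phase, raises the barrier, counted from the separated molecules, by 3.4 kcal/mol. Beside that, going from B3LYP-D3(BJ)/def2-SVP to PBE0-D3(BJ)/def2-TZVP//B3LYP-D3(BJ)/def2-SVP, in electronic energy in the gas phase, raises the barrier, counted from the separated molecules, by 2.0 kcal/mol.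

Last, surround the molecules with a continuum. Does the count stay put? Take one solvent at a time, each under two models. Going from the gas phase to a conductor-like polarizable continuum model of acetonitrile at B3LYP-D3(BJ)/def2-SVP, in electronic energy, raises the barrier, counted from the separated molecules, by 1.4 kcal/mol, and going from the gas phase to the SMD (solvation model based on density) continuum model of acetonitrile at B3LYP-D3(BJ)/def2-SVP, in electronic energy, raises the barrier, counted from the separated molecules, by 2.1 kcal/mol. Now the second solvent. Going from the gas phase to a conductor-like polarizable continuum model of toluene at B3LYP-D3(BJ)/def2-SVP, in electronic energy, moves the barrier, counted from the separated molecules, by 0.8 kcal/mol: the two values count as about the same. Going from the gas phase to the SMD (solvation model based on density) continuum model of toluene at B3LYP-D3(BJ)/def2-SVP, in electronic energy, raises the barrier, counted from the separated molecules, by 2.0 kcal/mol.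

And where does the step lead? The path ends with a reaction energy of -25.2 kcal/mol between the minima at the two ends of the path, in electronic energy at B3LYP-D3(BJ)/def2-SVP in the gas phase. The step has a reaction energy of -38.2 kcal/mol between the minima at the two ends of the path, in electronic energy at ωB97M-V/def2-TZVP//B3LYP-D3(BJ)/def2-SVP in the gas phase.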